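The reactant `C=C([N:6]=[C:9]=C)[N:7](C)C` carries two nitrogen groups on one trigonal carbon, which also bears a doubly bonded methylene group. One is the dimethylamino nitrogen N7, with two methyl groups. The other is N6, which is doubly bonded to C9, and C9 in turn is doubly bonded to a terminal methylene carbon, so that C9 is the middle atom of a cumulated chain. In the product `C=C1[N:6]=[C:9]([CH2-])[N+:7]1(C)C` the new bond N7-C9 forms. N7, C9, N6 and the carbon that joins the two nitrogens then make up a ring of four atoms. As drawn, N7 has four substituents and a formal positive charge, and the former terminal methylene carbon on C9 has a formal negative charge.

From the structures alone, the forecaster reasoned that the lone pair of N7 would attack C9 and push the electrons of the neighbouring carbon-carbon double bond out onto the terminal carbon. The forecaster expected this to be costly on three counts. The closing of a small ring should force a pinched angle of attack. The separated charges of the product would have nothing around them to screen them. The lone pair of N7 was thought to be tied up in conjugation with the adjoining double bond, and it would have to be withdrawn from there. The forecaster therefore expected a high barrier. It reasoned that a strongly uphill step should have a transition state close to the product. The forecaster argued that only one bond forms and none breaks, so that the path should run without a pause in a single stage.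

Two conventions are needed for the walk along the path: unless something else is named, an energy here is an electronic energy at B3LYP-D3(BJ)/def2-SVP in the gas phase, and a barrier is counted from the minimum at the reactant end of the path, and the bond orders are of Wiberg's kind, in the IAO basis. The quantity to watch is the distance between the amine nitrogen and the cumulene carbon. At a point on the reactant side, 23% into the stretch of the path in which the bonds change, the electronic energy at B3LYP-D3(BJ)/def2-SVP in the gas phase stands at 25.1 kcal/mol above the minimum at the reactant end of the path; N7-C9 is 2.15 Å long (bond order 0.16). Where does the top of the path lie? The calculation answers that the transition state comes at 57% of the stretch of the path in which the bonds change. On the position: the blind forecast that the transition state would be late does not hold: judged by how far the bond changes have come, the transition state is central. For the height of the top the calculation gives a barrier of 31.0 kcal/mol in electronic energy above the minimum at the reactant end of the path at B3LYP-D3(BJ)/def2-SVP in the gas phase, and on the same geometries it gives a barrier of 30.2 kcal/mol in electronic energy above the minimum at the reactant end of the path at ωB97M-V/def2-TZVP//B3LYP-D3(BJ)/def2-SVP in the gas phase. On the height: the blind forecast of 38.0 kcal/mol for the barrier in electronic energy above the minimum at the reactant end of the path at B3LYP-D3(BJ)/def2-SVP in the gas phase came out 7.0 kcal/mol too high. Beyond the top, the same distance and the energy are again the things to look at. Close to the product end, 96% into the stretch of the path in which the bonds change, the electronic energy at B3LYP-D3(BJ)/def2-SVP in the gas phase stands at 26.1 kcal/mol above the minimum at the reactant end of the path; N7-C9 is 1.63 Å long (bond order 0.78). On the course of the path as a whole: the blind forecast that the path would run in one stage holds: the path runs in one stage.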